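Let us begin with what the forecaster could see, and what not. The forecaster saw the structures and the list of bonds that change, and it saw no number of the calculation. We write the step on the board: `C[C@H]1C[N@H+:6]([C@@:8](Oc2ccccc2)(OC(C)(C)C)[O-:9])CC=C1CNC(=O)c1c(-c2cccc(Cl)c2)ccc(Cl)c1F.c1cc[nH:2][c:1](c1)=[O:11]>>O(C(C)(C)C)[C@:8]([N:6]1C[C@@H](C(CNC(=O)c2c(c(ccc2-c2cc(ccc2)Cl)Cl)F)=CC1)C)([OH:9])Oc1ccccc1.c1ccc[c:1]([n:2]1)[OH:11]`.

In the substrate N6 bears H6 and a formal positive charge, O9 bears a formal negative charge, and both are bonded to C8, which also holds a phenoxy and a tert-butoxy group. The pyridone holds H2 on N2, and O11 is doubly bonded to C1. Two bonds form, O9-H2 and H6-O11, and two break, N6-H6 and N2-H2.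

In kind, the step is a proton relay by way of 2-pyridone that turns a zwitterionic tetrahedral adduct into the neutral form.

The forecaster reasoned that the naked alkoxide O9 was the strongest base present. It expected H2 to sit mostly on O9 at the transition state, at a length only modestly longer than a normal hydroxyl bond. The forecaster judged the ammonium on a carbon bearing three oxygens to be quite acidic. It expected O11 to gain basicity as N2 gave up its proton. It expected N6-H6 to be clearly stretched, with H6 roughly in mid-transfer. The forecaster assumed small heavy-atom motion in the step. It reasoned that zero-point loss of the two stretching modes should bring the free energy barrier under the electronic one.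

Now we turn to the calculation.

The coordinates and energies stem from OrbMol v2 (a neural network potential).

We note that the measure is gas-phase free energy (low modes treated after Grimme, 298 K, 1 atm), from the starting minimum, unless noted; in that minimum the molecules lie together as a single complex.

Comparing the two sides of the step, we write down a reaction energy of 0.1 kcal/mol between the path's two minima, with the products still together as one complex. How high is the step? It has a 3.0 kcal/mol barrier, and the blind guess of 3.0 kcal/mol for the barrier is exactly the calculated value. The path was followed from one initial conformer.

Now the proton H2. On the nitrogen side we have N2-H2 of length 1.04 Å at the reactant end and N2-H2 at 1.37 Å at the saddle point. Take the new bond to O9 next: the calculation shows an O9-H2 distance of 1.00 Å at the path's product end and O9-H2 at 1.14 Å at the saddle. The guess of 1.10 Å for O9-H2 is 0.04 Å shorter than the calculated value.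

The other proton, H6, meets O11 in the pyridone, and there we find H6-O11 measuring 1.00 Å at the product end of the path and H6-O11 at 1.41 Å at the transition state. Of the two bonds that form, O9-H2 in the transition state, 1.14 Å, is shorter than H6-O11, 1.41 Å.

How far have the bonds changed at the saddle point? Here Wiberg bond orders stem from GFN2-xTB. Around H2 we read O9-H2 with a bond order of 0.52 in the transition structure and N2-H2 with a bond order of 0.34. Around H6 we read H6-O11 with a bond order of 0.25 and N6-H6 with a bond order of 0.63. Among the heavy atoms, the board gets C8-O9 with a bond order of 1.12 and O11-C1 with a bond order of 1.38.

Of the two bonds that break, N6-H6 at the saddle, 1.13 Å, is shorter than N2-H2, 1.37 Å. Over on N6 we write down N6-H6 at 1.04 Å at the path's start and N6-H6 at 1.13 Å at the saddle. The guess of 1.22 Å for N6-H6 is 0.09 Å longer than the calculated value. The potential was built to copy ωB97M-V in def2-TZVPD. To agree with DFT on like steps, the energy of the saddle point was lowered by three tenths of a kcal/mol.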